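Look at the reactant, `C[C:9]1([CH:7]=[C:2]=O)CC[C:8]1(C)C`, and ask what sits on the reacting atoms. You have a four-membered ring. C9 is a ring carbon that bears a methyl group and the side chain that begins at C7. C7 carries one hydrogen and is double-bonded to C2, and C2 is double-bonded to oxygen. Next to C9 in the ring stands C8, which bears two methyl groups. The remaining two ring atoms are methylene groups.

Now the product, `C[C:9]1=[CH:7][C:2](=O)[C:8](C)(C)CC1`. What has changed? C8-C2 forms. C8-C9 breaks. C9-C7 rises to a double bond, and C2-C7 drops to a single bond. C8 keeps its two methyl groups and its methylene neighbour, so the ring of four atoms has become a ring of six, with the carbonyl group inside it at C2. The reacting atoms C8, C9, C7 and C2 themselves make a ring of four at the saddle point.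

What would you say from the structures alone? The forecaster reasoned that C8, with its two methyl groups, should carry radical or cationic character well. It reasoned that C9 should do the same. It expected the opening of the small ring to help C8-C9 stretch early. The forecaster thought that C2 would tolerate a long incipient bond, and that this bond would need little progress. From this it expected the breaking bond to be further along than the forming one. On the energy, the forecaster judged such a shift to be costly by nature, but it expected these three features to bring the cost well under that of an unactivated alkyl shift.

How long are the two bonds at the saddle point? The calculation gives 2.40 Å for C8-C2 and 2.41 Å for C8-C9 at the transition state. On the forming bond: the forecast of 2.25 Å for C8-C2 came out 0.15 Å too short, which counts as a hit. On the breaking bond: the forecast of 2.10 Å for C8-C9 came out 0.31 Å too short.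

How far has each come? A word on the measure: bond orders are Wiberg bond orders in the IAO basis and charges are IAO charges, at B3LYP-D3(BJ)/def2-SVP on the data set's geometries. The calculation gives a bond order of 0.29 for C8-C2 at the transition state and a bond order of 0.35 for C8-C9. The two bonds of the side chain show a bond order of 1.23 for C9-C7 and a bond order of 1.50 for C2-C7. On the pair C8-C9 and C8-C2: the blind forecast that C8-C9 would be further along than C8-C2 at the transition state has the numbers leaning in its favour: they put C8-C9 ahead, though not by enough on every measure for a firm call. Where does the saddle point stand between the two sides? By the calculation, the saddle point is central.

Does charge pile up on the reacting carbons? The calculation puts -0.04 e on C8 at the transition state, 0.15 e on C9 and 0.37 e on C2.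

Now you may ask about energy, and a convention comes with it: energies are given in electronic energy at B3LYP-D3/TZVP in the gas phase, unless something else is named, and a barrier is counted from the reactant as the data set optimised it on its own. Bond orders and charges are ours, at B3LYP-D3(BJ)/def2-SVP on the geometries of the RGD1 data set; the energies are that set's own, at B3LYP-D3/TZVP; the set assigned the saddle point to this reaction with a trained classifier, and it reports no path followed from it at a DFT level.

How high is the climb? The calculation gives a barrier in electronic energy at B3LYP-D3/TZVP in the gas phase (above the reactant as the data set optimised it on its own) that comes to 58.5 kcal/mol. On that height: the blind forecast of 31.0 kcal/mol for the barrier in electronic energy at B3LYP-D3/TZVP in the gas phase (above the reactant as the data set optimised it on its own) came out 27.5 kcal/mol too low.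

How do the two sides compare? The calculation gives a reaction energy in electronic energy at B3LYP-D3/TZVP in the gas phase (between the molecules of the two sides, each as the data set optimised it on its own) that comes to -34.3 kcal/mol. And the way back? For that the calculation gives a reverse barrier in electronic energy at B3LYP-D3/TZVP in the gas phase (above the product as the data set optimised it on its own) that comes to 92.8 kcal/mol.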